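`C[Se@@:6](=[O:9])[CH2:4]/[CH:8]=[CH:3]/C1CCC1`

C3-O9 has to be made and C4-Se6 has to be broken in the step drawn as `C[Se@@:6](=[O:9])[CH2:4]/[CH:8]=[CH:3]/C1CCC1>>C[Se:6][O:9][C@@H:3](C1CCC1)[CH:8]=[CH2:4]`. The step drawn here, read from left to right, is a [2,3]-sigmatropic rearrangement of an allylic sulfoxide or selenoxide (the Mislow-Evans type).

On the left stands an allylic selenoxide. Its selenium, Se6, carries a methyl group, the double-bonded oxygen O9 and the methylene carbon C4, and Se6 is drawn as a stereocentre. C4 is joined to C8, and C8 is double-bonded to C3, with the double bond drawn trans. C3 holds one hydrogen and a cyclobutyl ring.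

On the right stands an allylic selenenate ester. O9 now bridges Se6 and C3, and Se6 keeps carbon only in its methyl group. Se6-O9 drops to a single bond. C3-C8 drops to a single bond, and C8-C4 rises to a double bond, which leaves C4 as the methylene end of a terminal vinyl group. C3 now bears hydrogen, O9, C8 and the cyclobutyl ring, and it is drawn as a stereocentre. At the transition state, the reacting atoms Se6, O9, C3, C8 and C4 form a ring of five atoms.

The energies are electronic, in the gas phase; one set of geometries, optimised at B3LYP-D3(BJ)/def2-SVP, serves both levels; a reaction energy is the difference between the reactant and the product, each at its lowest located minimum. From B3LYP-D3(BJ)/def2-SVP to B3LYP-D3(BJ)/def2-TZVP this step's reaction energy goes from -18.4 kcal/mol to -11.2 kcal/mol: a shift of +7.2 kcal/mol. Over 139 counted steps of this class, the shift has its median at +11.6 kcal/mol; +6.5 kcal/mol to +13.0 kcal/mol holds eight of ten; this step is among those counted and lies inside that span. As to a further step of the class, its reaction energy at B3LYP-D3(BJ)/def2-SVP plus 11.6 kcal/mol stands for the one at B3LYP-D3(BJ)/def2-TZVP, allowing 5.1 kcal/mol (how far that span reaches from its median); such a margin covers the move from one level to the other and says nothing of the error left at the second. For this step the rule yields -18.4 kcal/mol plus 11.6 kcal/mol, that is -6.8 kcal/mol, against -11.2 kcal/mol at B3LYP-D3(BJ)/def2-TZVP, 4.4 kcal/mol away, inside the margin.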